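As drawn, the substrate and the fluorobenzyl azide combine in one step: `C(CO)#CCCCC#CCCCC#CCCCC/C=C\[C:8]#[CH:9].[N+:4](=[N:5]Cc1ccc(F)cc1)=[N-:3]>>C(CC#CCCCC/C=C\[c:8]1[cH:9][n:3][n:4][n:5]1Cc1ccc(cc1)F)CC#CCCCC#CCO`. In the substrate, C8 and C9 are the two carbons of a terminal alkyne. C9 bears hydrogen, and C8 is bonded to a cis alkene. The long chain behind that alkene holds three internal alkynes and a terminal hydroxyl group. In the azide, the three nitrogens N5, N4 and N3 form a chain, with N5 bonded to the benzylic carbon of the fluorobenzyl group and N3 at the open terminus. Two new bonds appear between the partners: C9-N3 forms and C8-N5 forms. The product holds a five-membered ring. Its atoms are C8, C9, N3, N4 and N5. The reaction is a cycloaddition of an azide to a terminal alkyne that gives the 1,5-triazole.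

What can be reasoned from these drawings? The forecaster was shown the drawings, the changing bonds, the method and the questions, and no number. The forecaster reasoned that the barrier would come mainly from bending the azide and the alkyne out of linearity. The forecaster judged the alkyne not strongly activated and expected this distortion to go unrepaid early on. The forecaster expected the alkenyl group on C8 to lower the barrier slightly through conjugation. It expected a small cost from placing that group next to the benzyl-bearing N5. For the geometry, the forecaster reasoned that N3 would be open to approach and would act as the electrophilic end of the dipole. It expected N3 to meet the unsubstituted carbon C9 and reasoned that C9-N3 would be the more advanced bond. The forecaster expected C8-N5 to be the less advanced bond, with substituents at both of its atoms. It expected the alkenyl group to moderate the gap through its hold on developing charge at C8 and to leave the ordering intact.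

OrbMol v2 (a neural network potential) gave both energies and geometries. The potential stands in for ωB97M-V with def2-TZVPD. A small network taught on similar steps at the potential's target DFT level corrected both geometries and energies. Counting starts at the partners' complex, in gas-phase electronic energy. For the step as a whole, the calculation gives a -70.5 kcal/mol reaction energy, between the path's two minima. How high is the saddle point? The computed step has a 22.3 kcal/mol barrier. The blind guess of 23.0 kcal/mol for the barrier ended up 0.7 kcal/mol too high. A single conformer and arrangement of the partners was followed, and a lower one is not ruled out.

Now the bonds. For this part, GFN2-xTB supplied both the charges and the Wiberg bond orders. The two new bonds appear in the saddle-point structure with a bond order of 0.29 for C9-N3 in the transition state and a bond order of 0.21 for C8-N5. Within the alkyne and azide units, the same structure shows a bond order of 2.53 for C9-C8, a bond order of 1.47 for N5-N4 and a bond order of 2.06 for N4-N3. The ring of the product has C9-N3 measuring 1.35 Å at the product end and a C8-N5 distance of 1.36 Å at the path's product end.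

What are the distances across the forming ring? The optimised saddle point shows a C9-N3 length of 2.11 Å. The forecast of 2.03 Å for C9-N3 ended up 0.08 Å too short. On the side of the substituted atoms, the structure shows a C8-N5 length of 2.20 Å at the transition state. The forecast of 2.26 Å for C8-N5 turned out 0.06 Å too long.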